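`COC(=O)[C:9](=[CH2:6])/[CH:4]=[CH:7]/COC/[CH:8]=[CH:1]/F`

What can a careful reader trust before any number? Only the drawing. C9 carries the ester group and C1 carries the fluorine, while C7 and C8 are linked by a tether of two methylene groups around an ether oxygen. Is that enough to say what happens? The reaction as drawn is `COC(=O)[C:9](=[CH2:6])/[CH:4]=[CH:7]/COC/[CH:8]=[CH:1]/F>>COC(=O)[C:9]1=[CH:4][C@@H:7]2COC[C@H:8]2[C@H:1](F)[CH2:6]1`. As drawn, from left to right, this step is an intramolecular Diels-Alder reaction. Two bonds form, C6-C1 and C7-C8. C9-C4 rises to a double bond, while C6-C9, C4-C7 and C1-C8 each drop to a single bond. The product, as drawn, has a six-membered ring fused to a five-membered ring that holds the oxygen. At the saddle point of this path, the ring fusion is trans.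

What should all this cost? The forecaster reasoned that the ester and the fluorine would form a mismatched electronic pair. It reasoned that closing the five-membered ring would add to the cost of the saddle point. The forecaster expected the trans fusion to push the barrier up further. As for the energy released, the forecaster expected a strong gain from turning two pi bonds into two sigma bonds. It expected the trans-fused skeleton and the lost diene conjugation to take back part of that gain.

How high is the climb, and in what currency? For what follows, unless something else is named, an energy here is an electronic energy at ωB97M-V/def2-TZVP on geometries from B3LYP-D3(BJ)/def2-SVP in the gas phase, and a barrier is counted from the reactant at its lowest located minimum. The step has to clear a barrier in electronic energy above the reactant at its lowest located minimum at ωB97M-V/def2-TZVP//B3LYP-D3(BJ)/def2-SVP in the gas phase that comes to 28.4 kcal/mol. The blind forecast of 30.0 kcal/mol for the barrier in electronic energy above the reactant at its lowest located minimum at ωB97M-V/def2-TZVP//B3LYP-D3(BJ)/def2-SVP in the gas phase lies 1.6 kcal/mol over the calculated value and counts as a hit.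

Where does the count start? The lowest minimum of the reactant is one starting point, and the minimum at the reactant end of the path is another. Starting there, the step shows a barrier in electronic energy above the minimum at the reactant end of the path at ωB97M-V/def2-TZVP//B3LYP-D3(BJ)/def2-SVP in the gas phase that comes to 28.4 kcal/mol.

What happens when only the level changes? The barrier in electronic energy above the reactant at its lowest located minimum in the gas phase, always with the saddle point and the minima on both sides as optimised at B3LYP-D3(BJ)/def2-SVP, comes to 23.6 kcal/mol at B3LYP-D3(BJ)/def2-SVP, 28.1 kcal/mol at B3LYP/6-31G(d), 24.1 kcal/mol at B3LYP-D3(BJ)/6-31G(d), 27.5 kcal/mol at M06-2X/6-311+G(d,p) and 28.4 kcal/mol at ωB97M-V/def2-TZVP. And how does each level stand against the one that made the geometries? In turn, set against B3LYP-D3(BJ)/def2-SVP, B3LYP/6-31G(d)//B3LYP-D3(BJ)/def2-SVP raises the barrier, counted from the reactant at its lowest located minimum, by 4.5 kcal/mol, both in electronic energy in the gas phase. Next, set against B3LYP-D3(BJ)/def2-SVP, B3LYP-D3(BJ)/6-31G(d)//B3LYP-D3(BJ)/def2-SVP moves the barrier, counted from the reactant at its lowest located minimum, by 0.5 kcal/mol, which counts as about the same, both in electronic energy in the gas phase. Then, set against B3LYP-D3(BJ)/def2-SVP, M06-2X/6-311+G(d,p)//B3LYP-D3(BJ)/def2-SVP raises the barrier, counted from the reactant at its lowest located minimum, by 3.9 kcal/mol, both in electronic energy in the gas phase.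

Where does the step lead? The step ends with a reaction energy in electronic energy between the minima at the two ends of the path at ωB97M-V/def2-TZVP//B3LYP-D3(BJ)/def2-SVP in the gas phase that comes to -40.5 kcal/mol. The calculation adds a reaction energy in electronic energy between the separate, relaxed molecules of the two sides at ωB97M-V/def2-TZVP//B3LYP-D3(BJ)/def2-SVP in the gas phase that comes to -40.5 kcal/mol. It also holds a reaction energy in electronic energy between the minima at the two ends of the path at B3LYP-D3(BJ)/def2-SVP in the gas phase that comes to -37.2 kcal/mol. The blind forecast of -28.0 kcal/mol for the reaction energy in electronic energy between the separate, relaxed molecules of the two sides at ωB97M-V/def2-TZVP//B3LYP-D3(BJ)/def2-SVP in the gas phase lies 12.5 kcal/mol over the calculated value.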